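The path starts at its reactant end, where every bond of the two molecules is as drawn on the left of this scheme: `C/[N+:2]([CH2-:9])=[CH:4]/[C:8](C)=[O:7].C/[CH:10]=[CH:5]\[N+](=O)[O-]>>C[N:2]1[CH2:9][C@@H:5]([N+](=O)[O-])[C@@H:10](C)[C@H:4]1[C:8](C)=[O:7]`. The step drawn here, read from left to right, is a 1,3-dipolar cycloaddition of an azomethine ylide to an alkene. In the left-hand molecule, N2 carries a formal positive charge and a methyl group, and C9 carries a formal negative charge. N2 is joined to C9 by a single bond and to C4 by a double bond, and so C4 and C9 are the two ends of a three-atom unit with N2 in the middle. C4 also bears an acetyl group, whose carbonyl carbon is C8 and whose oxygen is O7. The second molecule is an alkene with a double bond between C10 and C5, a methyl group on C10 and a nitro group on C5.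

The drawing fixes which atoms meet: C4 goes with C10, and C9 goes with C5. Two bonds form, C4-C10 and C9-C5, and both C10-C5 and N2-C4 drop to single bonds. The product as drawn holds a five-membered ring. Going round it from N2, one meets C9, C5, C10 and C4, and then N2 again. C5 keeps the nitro group, C10 and N2 keep their methyl groups, and C4 keeps the acetyl group. The drawing also fixes a configuration at C4, C5 and C10.

What the drawing leaves open is the path between these structures. Energies are given in electronic energy at B3LYP-D3(BJ)/def2-SVP in the gas phase and a barrier is counted from the complex of the two partners, unless something else is named. In the same way, bond orders are Wiberg bond orders in the IAO basis and charges are IAO charges. The atoms to watch on the climb are C4 and C10 on one side of the new ring, and C9 and C5 on the other. 26% of the way along the stretch of the path in which the bonds change, the electronic energy at B3LYP-D3(BJ)/def2-SVP in the gas phase lies 8.7 kcal/mol above the complex of the two partners; C4-C10 measures 2.68 Å (bond order 0.13), C9-C5 measures 2.54 Å (0.12).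

Where does the transition state lie? The transition state is reached at 47% of the stretch of the path in which the bonds change. How high does it stand? The calculation finds a barrier of 11.5 kcal/mol at B3LYP-D3(BJ)/def2-SVP in the gas phase, in electronic energy, above the complex of the two partners. Beside it stands a barrier of 12.2 kcal/mol at ωB97M-V/def2-TZVP//B3LYP-D3(BJ)/def2-SVP in the gas phase, in electronic energy, above the complex of the two partners. How much of the change in bond order has been made at that saddle point? The two forming bonds have made 33% of their change in bond order at the transition state, on average: by that measure (under 40% early, over 60% late) it is early; where it lies on the way, in per cent of the stretch, is another measure. The path runs in one stage. The optimised transition state is exo, with the nitro group as the reference group, and s-cis in the carbonyl group on C4.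

The next place to look is again the pair of C4-C10 and C9-C5. 50% of the way along the stretch of the path in which the bonds change, the electronic energy at B3LYP-D3(BJ)/def2-SVP in the gas phase lies 11.4 kcal/mol above the complex of the two partners; C4-C10 measures 2.39 Å (bond order 0.34), C9-C5 measures 2.18 Å (0.38). From the point at 50% of that stretch the energy has 42.6 kcal/mol yet to fall to the minimum at the product end of the path. The step as a whole has a -31.2 kcal/mol reaction energy at B3LYP-D3(BJ)/def2-SVP in the gas phase, in electronic energy, between the minima at the two ends of the path. On the same geometries the more reliable ωB97M-V/def2-TZVP gives this step a reaction energy of -41.5 kcal/mol.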